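Which groups sit on or next to the reacting atoms of `C#[C:8][C:4](=O)/[C:5](O)=[CH:3]/C>>C#[C:8][C@:5]1(O)[C:4](=O)[C@H:3]1C`? An ethynyl group stands on the carbonyl carbon, and next to that carbonyl lies a carbon-carbon double bond with a hydroxyl group at one end and a methyl group at the other.

Two carbon-carbon bonds form, a carbon-carbon bond breaks and a carbon-carbon double bond becomes a single bond: this step and the other members of its class, steps that start from one molecule, taken from a public data set and computed anew, share this pattern of bonds. In the steps of one class the same bonds change and the same ones share an atom; the members have at most 10 non-hydrogen atoms.

What is the reactant? It is one open-chain molecule, an enol and a ketone at once. C4 is the ketone carbon: it carries the carbonyl oxygen and joins C8, the inner carbon of the terminal alkyne, to C5. C5 is the enol carbon that bears the hydroxyl group, and it is doubly bonded to C3. C3 carries one hydrogen and the methyl group.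

Which bonds change between these atoms? C4-C8 breaks, and that parts the ethynyl group from C4. C5-C8 forms, and that joins the ethynyl group to C5. C4-C3 forms as well, a new bond between the ketone carbon and the methyl-bearing carbon. C5-C3 drops to a single bond.

What is new in the product? A three-membered ring of C3, C4 and C5, a cyclopropanone. C5 now bears the hydroxyl and ethynyl groups, C4 the carbonyl oxygen, and C3 the hydrogen and the methyl group.

Measured from the minimum at the reactant end of the path, the two barriers share one level, B3LYP-D3(BJ)/def2-SVP in the gas phase, which also gave geometries and harmonic frequencies; in this class one molecule passes through the saddle point. To the electronic barrier is added the change in zero-point energy, the energy that a molecule's vibrations keep even at absolute zero. The electronic barrier of this step, 98.0 kcal/mol, becomes 95.3 kcal/mol with zero-point energy: the correction amounts to -2.7 kcal/mol. Over 257 counted steps of the class: a median correction of -2.0 kcal/mol, -3.1 kcal/mol to -1.3 kcal/mol for four in five; this step's correction lies inside that range. An estimate for a further step of the class: its electronic barrier with 2.0 kcal/mol taken off, give or take 1.1 kcal/mol; at least four counted steps in five bear that out. Tried on this step: 98.0 kcal/mol with 2.0 kcal/mol taken off comes to 96.0 kcal/mol; the calculation gives 95.3 kcal/mol: 0.7 kcal/mol off, inside the margin.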